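Which bonds have to be made and broken between the labelled atoms in `CC(=O)/[CH:9]=[CH:5]/[CH:1]=[CH2:4].COC(=O)[CH:3]=[O:2]>>COC(=O)[C@@H:3]1[CH2:4][CH:1]=[CH:5][C@H:9](C(C)=O)[O:2]1`? The step drawn here, read from left to right, is a hetero-Diels-Alder reaction of a diene with a heterodienophile. The diene is `[CH2:4]=[CH:1]/[CH:5]=[CH:9]/C(C)=O`, a chain of four carbons, C4, C1, C5 and C9, with the double bonds C4-C1 and C5-C9 joined by the single bond C1-C5. C4 is a methylene end that bears two hydrogens; C9 bears one hydrogen and an acetyl group. The heterodienophile is `COC(=O)[CH:3]=[O:2]`, a methyl ester whose carbonyl carbon is joined directly to the aldehyde carbon C3, and C3 bears one hydrogen and is double-bonded to O2. Two bonds form: C4-C3 joins the methylene end of the diene to the aldehyde carbon, and C9-O2 joins the aldehyde oxygen to the carbon with the acetyl group. C4-C1, C5-C9 and C3-O2 each drop to a single bond, and C1-C5 rises to a double bond. At the saddle point the reacting atoms form a ring of six atoms, endo with the methoxycarbonyl group as reference. The product `COC(=O)[C@@H:3]1[CH2:4][CH:1]=[CH:5][C@H:9](C(C)=O)[O:2]1` has a new six-membered ring with O2 as its one oxygen; C3 now bears the ester group and C9 the acetyl group, each beside one hydrogen. Measured from the separated molecules, the two barriers share one level, B3LYP-D3(BJ)/def2-SVP, which also gave geometries and harmonic frequencies; each gas counts as ideal, 1 atm, 298.15 K; in this class two molecules meet at the saddle point. Three terms lead from the electronic barrier to the free energy of activation: zero-point energy, thermal enthalpy, and minus the temperature times the entropy, each as a change. A correction of +15.5 kcal/mol leads from this step's barrier of 14.1 kcal/mol in electronic energy to 29.6 kcal/mol in free energy. Two molecules become one unit at the saddle point, so free motion turns into vibration: the entropy term alone comes to +14.6 kcal/mol. +15.1 kcal/mol is the median correction over 630 of the class's steps, and +14.2 kcal/mol to +15.9 kcal/mol holds four in five of them; the step told here lies inside that range. A margin of 0.9 kcal/mol around the electronic barrier plus 15.1 kcal/mol took in at least four in five of these steps: keep it for a further step. The rule's answer for this step is 29.2 kcal/mol, the calculated barrier 29.6 kcal/mol; they part by 0.4 kcal/mol: inside the margin.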